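Which bonds have to break in `FC(F)[C:5]1=[C:1](Cl)[C:8](=[O:6])[C:9](=[O:10])[O:3]1>>[O+:10]#[C-:9].FC(F)[C:5](=[O:3])[C:1](Cl)=[C:8]=[O:6]`?

O3-C9 and C9-C8 are the two bonds to break, and both end at C9. The step drawn here, read from left to right, is a loss of carbon monoxide from a furan-2,3-dione to an alpha-oxoketene.

The reactant `FC(F)[C:5]1=[C:1](Cl)[C:8](=[O:6])[C:9](=[O:10])[O:3]1` is a ring of five atoms: O3, C5, C1, C8 and C9. C9 carries O10 as a carbonyl group and is bonded to the ring oxygen O3. C8 carries O6 as a second carbonyl group, right next to C9. C1 bears the chlorine atom and is double-bonded to C5, and C5 bears the difluoromethyl group as well as O3.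

With both bonds broken, C9 and O10 stand alone as carbon monoxide, `[C-:9]#[O+:10]`, drawn with a triple bond, a negative charge on C9 and a positive charge on O10. The remaining atoms form the open chain `FC(F)[C:5](=[O:3])[C:1](Cl)=[C:8]=[O:6]`. In it, O3-C5 rises to a double bond, which gives a ketone carbon at C5 bearing the difluoromethyl group. C1-C5 drops to a single bond, and C8-C1 rises to a double bond. C8 is the ketene carbon, double-bonded to C1 and to O6.

As its zero a barrier has the reactant at its lowest located minimum; a solvent model enters by single points alone, on the geometries optimised in the gas phase; every barrier here is an electronic energy at B3LYP-D3(BJ)/def2-SVP. This step's barrier stands at 28.6 kcal/mol in the gas phase and at 31.3 kcal/mol in a conductor-like polarizable continuum model of acetonitrile: a change of +2.7 kcal/mol. Taking the 368 counted steps of the class together, the shifts centre on a median of +3.1 kcal/mol, with eight of ten inside +1.8 kcal/mol to +3.7 kcal/mol; this step is one of the counted; it lies within that span. As for a further step of this class, the barrier in the gas phase plus 3.1 kcal/mol serves as the estimate of the one in the conductor-like model of acetonitrile, plus or minus 1.3 kcal/mol, the span's greatest distance from the median; no error of a continuum model is in that margin, only the spread of the shift. For the step at hand, 28.6 kcal/mol plus 3.1 kcal/mol gives 31.7 kcal/mol, and the calculation in the conductor-like model of acetonitrile has 31.3 kcal/mol; the two lie 0.4 kcal/mol apart, inside the margin; with nothing added the gap would be 2.7 kcal/mol.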